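Question: for the step `FC(F)(F)[C:9](COC/[CH:4]=[CH:5]/[CH:8]=[CH2:7])=[CH2:1]>>FC(F)(F)[C@:9]12COC[C@@H:4]1[CH:5]=[CH:8][CH2:7][CH2:1]2`, how far does the barrier differ from level to level when one set of optimised structures serves them all?

C9 carries the trifluoromethyl group and is double-bonded to the methylene end C1. C9 also carries a chain made of a methylene group, the ether oxygen and a second methylene group, and that chain ends on C4. C4 belongs to the diene, which runs through C5 and C8 to the methylene end C7. The step drawn here, read from left to right, is an intramolecular Diels-Alder reaction. Two bonds form, C7-C1 and C4-C9. C8-C5 rises to a double bond, while C7-C8, C5-C4 and C1-C9 each drop to a single bond. In the product a six-membered carbon ring is fused to a five-membered ring that holds the oxygen, and the trifluoromethyl group stands on the fusion carbon C9.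

The saddle point and the minima on both sides were optimised at B3LYP-D3(BJ)/def2-SVP, and the saddle point has a trans ring fusion. Every other level is a single point on those structures. Two questions are open. What does each level do to the barrier, and how high is the barrier at each one? Unless something else is named, barriers are counted from the reactant at its lowest located minimum and given in electronic energy, in the gas phase, at B3LYP-D3(BJ)/def2-SVP.

The shifts come first. One level keeps the basis set and takes another functional: set against B3LYP-D3(BJ)/def2-SVP, PBE0-D3(BJ)/def2-SVP//B3LYP-D3(BJ)/def2-SVP lowers the barrier, counted from the reactant at its lowest located minimum, by 2.5 kcal/mol; both barriers are in electronic energy in the gas phase. The next keeps that functional and takes another basis set: set against B3LYP-D3(BJ)/def2-SVP, PBE0-D3(BJ)/def2-TZVP//B3LYP-D3(BJ)/def2-SVP moves the barrier, counted from the reactant at its lowest located minimum, by 0.0 kcal/mol: the two values count as about the same; both barriers are in electronic energy in the gas phase. The third has a functional and a basis set of its own: set against B3LYP-D3(BJ)/def2-SVP, ωB97X-D/6-311+G(d,p)//B3LYP-D3(BJ)/def2-SVP raises the barrier, counted from the reactant at its lowest located minimum, by 5.5 kcal/mol; both barriers are in electronic energy in the gas phase.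

The barriers themselves come in the same order: one set of structures, the saddle point and the minima on both sides as optimised at B3LYP-D3(BJ)/def2-SVP, gives a barrier in electronic energy above the reactant at its lowest located minimum in the gas phase of 22.3 kcal/mol at B3LYP-D3(BJ)/def2-SVP, 19.8 kcal/mol at PBE0-D3(BJ)/def2-SVP, 22.3 kcal/mol at PBE0-D3(BJ)/def2-TZVP and 27.8 kcal/mol at ωB97X-D/6-311+G(d,p).

What does each level give for the far end of the step, the product? The calculation places the step at a reaction energy of -28.7 kcal/mol in electronic energy between the reactant and the product, each at its lowest located minimum at B3LYP-D3(BJ)/def2-SVP in the gas phase. Beside it stands a reaction energy of -39.7 kcal/mol in electronic energy between the reactant and the product, each at its lowest located minimum at PBE0-D3(BJ)/def2-SVP//B3LYP-D3(BJ)/def2-SVP in the gas phase. Then comes a reaction energy of -33.6 kcal/mol in electronic energy between the reactant and the product, each at its lowest located minimum at PBE0-D3(BJ)/def2-TZVP//B3LYP-D3(BJ)/def2-SVP in the gas phase. The fourth entry is a reaction energy of -31.4 kcal/mol in electronic energy between the reactant and the product, each at its lowest located minimum at ωB97X-D/6-311+G(d,p)//B3LYP-D3(BJ)/def2-SVP in the gas phase.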